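`CO[C:9]1=[CH:8][CH:3]=[CH:6]C1.O=[N+]([O-])[CH:2]=[CH2:5]>>CO[C@@:9]12C[C@@H:6]([CH:3]=[CH:8]1)[CH2:5][C@H:2]2[N+](=O)[O-]`

`C[C:9]1=[CH:8][CH:3]=[CH:6]C1.O=[N+]([O-])[CH:2]=[CH2:5]>>C[C@@:9]12C[C@@H:6]([CH:3]=[CH:8]1)[CH2:5][C@H:2]2[N+](=O)[O-]`

Read from left to right, both reactions drawn here are of one class: each is a Diels-Alder reaction.

Both the methoxy member and the methyl member use the same dienophile, nitroethene, whose C2 carries the nitro group and whose C5 is the methylene end of the carbon-carbon double bond. Both also use a five-membered carbon ring as the diene: C9, C8, C3 and C6 make up the diene unit, with double bonds at C9-C8 and C3-C6, and an unlabelled methylene carbon links C6 back to C9. In each reaction two new carbon-carbon single bonds form, C9-C2 and C6-C5, and no bond breaks outright. C9-C8, C3-C6 and C2-C5 each drop to a single bond, and C8-C3 rises to a double bond. The one group that is changed stands on C9: a methoxy group, bonded through its oxygen, in the methoxy member, and a methyl group in the methyl member. It sits directly on a reacting atom, an end of the diene at which a new bond forms. Each product is a bicyclic nitro compound: a six-membered ring of C9, C8, C3, C6, C5 and C2, spanned between C9 and C6 by the unlabelled methylene carbon, with the double bond at C8-C3, the nitro group on C2 and the changed group on the bridgehead C9.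

The numbers compared are electronic energies in the gas phase; the two barriers have one kind of zero: the separated molecules; both levels are asked on one set of geometries, optimised at B3LYP-D3(BJ)/def2-SVP; which barrier is the lower is said only for gaps over 1.0 kcal/mol.

At M06-2X/def2-TZVP one finds a barrier of 5.2 kcal/mol for the methoxy member and of 7.4 kcal/mol for the methyl member; between the two lies a gap of 2.2 kcal/mol, the methoxy member being the lower.

At ωB97M-V/def2-TZVP, the methoxy member has a barrier of 6.1 kcal/mol and the methyl member one of 8.3 kcal/mol, a gap of 2.2 kcal/mol with the methoxy member as the lower.

With the change of level the methoxy member's barrier moves by +0.9 kcal/mol and the methyl member's by +0.9 kcal/mol: taken as the methyl member's barrier less the methoxy member's, the gap is +2.2 kcal/mol before the change and after, no move to the tenth.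

Taking the counted pairs of the class together, 3,577 pairs of 3,821 reactions, a gap moves by 0.2 kcal/mol in the median where a barrier moves by 0.8 kcal/mol (sizes alone), and by 0.3 kcal/mol or less in eight pairs of ten; where the gap is called at M06-2X/def2-TZVP, in 1,957 pairs, the order holds at ωB97M-V/def2-TZVP in 1,832, turns in none and is too close to call in 125; the count holds this pair too.

As for a further pair of this class, the gap at M06-2X/def2-TZVP carries over to ωB97M-V/def2-TZVP as it is, within 0.3 kcal/mol in eight cases of ten; against a gap's 0.2 kcal/mol, a barrier's own median move is 0.8 kcal/mol: twice as much or more; none of these numbers says how accurate either level is.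

This pair's gap moves by 0.0 kcal/mol, within the 0.3 kcal/mol that eight of ten keep; and the order stands: the lower barrier is the methoxy member's at M06-2X/def2-TZVP and at ωB97M-V/def2-TZVP.

How often such an estimate holds was counted on some computed cases of the class; for further cases it may hold less often.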